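`C[CH:4]1[NH:6][C:5](=O)[CH:8]1O`

Two bonds have to go: C8-C5 breaks and C4-N6 breaks. That much can be read from the drawn reaction, `C[CH:4]1[NH:6][C:5](=O)[CH:8]1O>>C/[CH:4]=[CH:8]/O.O=[C:5]=[NH:6]`. The reactant `C[CH:4]1[NH:6][C:5](=O)[CH:8]1O` holds C4, N6, C5 and C8 in one ring. C4 bears a methyl group, C8 a hydroxyl group, and C5 is the carbonyl carbon. When the two bonds are gone, the atoms fall into two pairs. C8-C4 rises to a double bond in `C/C=C/O`. N6-C5 rises to a double bond in `N=C=O`. At the saddle point the reacting atoms form a ring of four atoms, the same four labels.

What has to be known next? How high is the climb to that saddle point, and how much does the answer depend on the level that is asked? A barrier means nothing until its convention is fixed, and here the level is B3LYP-D3(BJ)/def2-SVP in the gas phase and the energies are given in electronic energy, unless something else is named; a barrier is counted from the minimum at the reactant end of the path. The saddle point and the minima on both sides were optimised at that level; each other level is a single point on those structures.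

With that settled, the calculation gives a barrier in electronic energy above the minimum at the reactant end of the path at B3LYP-D3(BJ)/def2-SVP in the gas phase that comes to 45.1 kcal/mol. Where do the products end up against the reactant? The calculation gives a 5.5 kcal/mol reaction energy in electronic energy between the minima at the two ends of the path at B3LYP-D3(BJ)/def2-SVP in the gas phase.

The sceptic's next question concerns the dispersion term, the one thing that separates the geometry's own level from its nearest neighbour. What does the barrier become when that term is left out? The calculation then gives a barrier in electronic energy above the minimum at the reactant end of the path at B3LYP/def2-SVP//B3LYP-D3(BJ)/def2-SVP in the gas phase that comes to 45.7 kcal/mol. According to the calculation, at B3LYP-D3(BJ)/def2-SVP, in electronic energy, the D3(BJ) dispersion term moves the barrier, counted from the minimum at the reactant end of the path, by 0.6 kcal/mol, which counts as about the same. The ends of the path are then separated by a 2.7 kcal/mol reaction energy in electronic energy between the minima at the two ends of the path at B3LYP/def2-SVP//B3LYP-D3(BJ)/def2-SVP in the gas phase.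

Now a step to another name altogether. What does it make of the same saddle point? The calculation gives a barrier in electronic energy above the minimum at the reactant end of the path at M06-2X/def2-TZVP//B3LYP-D3(BJ)/def2-SVP in the gas phase that comes to 48.7 kcal/mol. Set against the starting level, in electronic energy in the gas phase, the change from B3LYP-D3(BJ)/def2-SVP to M06-2X/def2-TZVP//B3LYP-D3(BJ)/def2-SVP raises the barrier, counted from the minimum at the reactant end of the path, by 3.6 kcal/mol. For the two ends of the path it gives a 5.8 kcal/mol reaction energy in electronic energy between the minima at the two ends of the path at M06-2X/def2-TZVP//B3LYP-D3(BJ)/def2-SVP in the gas phase.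

One level remains to be asked. For the climb the calculation gives a barrier in electronic energy above the minimum at the reactant end of the path at ωB97M-V/def2-TZVP//B3LYP-D3(BJ)/def2-SVP in the gas phase that comes to 48.3 kcal/mol, and for the ends of the path a 7.5 kcal/mol reaction energy in electronic energy between the minima at the two ends of the path at ωB97M-V/def2-TZVP//B3LYP-D3(BJ)/def2-SVP in the gas phase. As for the distance from the starting level, in electronic energy in the gas phase, the change from B3LYP-D3(BJ)/def2-SVP to ωB97M-V/def2-TZVP//B3LYP-D3(BJ)/def2-SVP raises the barrier, counted from the minimum at the reactant end of the path, by 3.2 kcal/mol.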